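`C1CCC(/[CH:9]=[S+:8]/[O-:3])C1.FC(F)(F)[C:6]#[CH:1]`

Ring to keep in mind: at the transition state the reacting atoms form a ring of five, C9, S8, O3, C6 and C1, and the step they belong to is `C1CCC(/[CH:9]=[S+:8]/[O-:3])C1.FC(F)(F)[C:6]#[CH:1]>>FC(F)(F)[C:6]1=[CH:1][C@H:9](C2CCCC2)[S:8][O:3]1`. Left-hand reactant to begin with. C9 carries one hydrogen and the cyclopentyl group and is doubly bonded to S8. S8 bears a formal positive charge and is singly bonded to O3, which bears a formal negative charge. That makes a chain of three atoms with C9 and O3 as its ends. Now the other reactant. C1 is the terminal alkyne carbon with its hydrogen, C6 carries the trifluoromethyl group, and C1-C6 is the triple bond. Three atoms from one side and two from the other: that accounts for all the ring members.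

Which end goes to which? Two pairings are open: C9 to C1 with O3 to C6, or C9 to C6 with O3 to C1. The product as drawn answers this. There C1 keeps its hydrogen and is bonded to C9, while C6 keeps the trifluoromethyl group and is bonded to O3. So two bonds form in the same step, C9-C1 and O3-C6. C9-S8 drops to a single bond, and C1-C6 drops to a double bond. O3-S8 is drawn single on both sides of the arrow. Going round the product, C6, C1, C9, S8 and O3 make a five-membered ring, and the formal charges on S8 and O3 are gone. C9 ends up with four different substituents: hydrogen, the cyclopentyl group, C1 and S8.

Energies are electronic, at B3LYP-D3(BJ)/def2-SVP; the barrier is counted from the complex of the two partners; each number in a solvent rests on single points at the gas-phase geometries and is set against the gas phase; 0.5 kcal/mol or less counts as about the same. The calculation gives this step a barrier of 12.8 kcal/mol in the gas phase. In the conductor-like model acetonitrile raises the barrier by 1.2 kcal/mol and toluene raises it by 0.6 kcal/mol. In SMD acetonitrile raises the barrier by 0.7 kcal/mol and toluene raises it by 0.3 kcal/mol: the second counts as about the same as in the gas phase. Which of the two continuum models is used, the conductor-like one or SMD, moves the barrier by no more than 0.5 kcal/mol for either solvent. By charge is meant the IAO charge. The labelled atoms are C9, S8 and O3 of the three-atom chain and C1 and C6 of the alkyne: C9-C1 and O3-C6 form, C9-S8 drops to a single bond and C1-C6 drops to a double bond. The labelled atoms bear 0.38 e less charge, whatever its sign, at the transition state than at the reactant end of the path. Of every 100 steps computed alike whose labelled atoms bear over 0.10 e less charge, signs aside, at the transition state, acetonitrile in the conductor-like model lowers the barrier in 31, leaves it about the same in 36 and raises it in 33: this step is one of the 33 with the higher barrier; in SMD acetonitrile raises this step's barrier. The def2-SVP basis is too small for the bonds of oxidised sulfur. B3LYP-D3(BJ)/def2-SVP puts this step's gas-phase barrier too low: on the same geometries ωB97M-V/def2-TZVP gives 20.3 kcal/mol.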